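Student: Which bonds have to be made and broken in `C[C:4](=O)[CH:5](C)/[C:8](C)=[CH:2]/C>>C[C:4](=O)[C:8]1(C)[CH:2](C)[CH:5]1C`?

Tutor: Two bonds have to be made, C5-C2 and C4-C8, and one has to be broken, C5-C4.

The steps of its class are taken from two public data sets and computed anew: those in which the same pattern of bonds between the same elements forms, breaks and changes in order.

Let us read the reactant from its left end. It is an open-chain ketone. C4 is the carbonyl carbon: it carries the oxygen by a double bond, a methyl group, and C5. C5 is a saturated carbon bearing one hydrogen and a methyl group, and its remaining bond runs to C8. C8 is one end of the carbon-carbon double bond and carries a methyl group; C2, the other end, carries one hydrogen and a methyl group. C5 therefore stands between the carbonyl carbon and the double bond. All four reacting atoms are carbon, and the oxygen stays doubly bonded to C4 on both sides of the arrow.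

Now the changes. C5-C4 breaks, and the acetyl group, which is C4 with its oxygen and its methyl group, leaves C5 and is bound to C8 through the new bond C4-C8. C5-C2 forms, and C8-C2 drops to a single bond. The product is a ketone with a new cyclopropane ring of three carbons, C8, C2 and C5. C8 bears the acetyl group and a methyl group; C2 and C5 each bear one hydrogen and a methyl group. Reactant and product are isomers, and every hydrogen stays on its carbon. At the saddle point the reacting atoms form a ring of four atoms.

Gas phase, electronic energies, barriers from the minimum at the reactant end of the path; the geometries come from B3LYP-D3(BJ)/def2-SVP.

The barrier of this step: 78.7 kcal/mol at M06-2X/def2-TZVP; 79.5 kcal/mol at ωB97M-V/def2-TZVP; the move, +0.8 kcal/mol.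

The 256 steps of its class computed alike show +0.8 kcal/mol in the median for that change, eight of ten between -0.4 kcal/mol and +2.1 kcal/mol: this step lies inside that span.

What to allow for on a next step of this class computed alike: 1.3 kcal/mol around the barrier at M06-2X/def2-TZVP with the class's median added, as in eight of ten or more of these steps.

For this step too the sum came within the allowance: 79.5 kcal/mol, 0.0 kcal/mol from its barrier at ωB97M-V/def2-TZVP; taken as it is, the barrier at M06-2X/def2-TZVP misses that at ωB97M-V/def2-TZVP by 0.8 kcal/mol; this step is itself among the 256 steps counted.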